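What has to be made and what has to be broken in `O=[C:1]=[C:2](F)F.C[Si](C)(C)O[C:3]#[C:9]C(F)(F)F>>C[Si](C)(C)O[C:3]1=[C:9](C(F)(F)F)[C:1](=O)[C:2]1(F)F`? Two bonds form, C2-C3 and C1-C9. Is any bond broken outright? None is drawn that way, and every atom of both molecules stays in the product. What the old bonds undergo is a change of order: C2-C1, drawn double in the ketene, drops to a single bond, and C9-C3 is drawn triple in the alkyne and double in the product. The product holds a four-membered ring of C1, C2, C3 and C9. In that ring C1 carries the carbonyl oxygen, C2 its two fluorines, C3 the trimethylsilyloxy group and C9 the trifluoromethyl group. The step drawn here, read from left to right, is a [2+2] cycloaddition of a ketene with an alkyne to a cyclobutenone.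

Any barrier is a barrier at some level, so what has to be known is where the structures were found. The saddle point and the minima on both sides were optimised at B3LYP-D3(BJ)/def2-SVP, and each other level here is a single point on those geometries. The level is B3LYP-D3(BJ)/def2-SVP in the gas phase, the energies are given in electronic energy and a barrier is counted from the complex of the two partners, unless something else is named. Two questions stay open. What does exchanging the level do to the barrier of this one saddle point? And what height does each level then give?

Take the shifts, beginning with the level that shares its functional's name with the geometry's own level. From B3LYP-D3(BJ)/def2-SVP to B3LYP/6-31G(d)//B3LYP-D3(BJ)/def2-SVP the barrier, counted from the complex of the two partners, moves by 0.0 kcal/mol: the two values count as about the same (this shift includes the effect of dropping the dispersion correction); both barriers are in electronic energy in the gas phase. What happens when functional and basis set are both exchanged? From B3LYP-D3(BJ)/def2-SVP to M06-2X/def2-TZVP//B3LYP-D3(BJ)/def2-SVP the barrier, counted from the complex of the two partners, rises by 1.8 kcal/mol; both barriers are in electronic energy in the gas phase. And at the remaining level? From B3LYP-D3(BJ)/def2-SVP to ωB97M-V/def2-TZVP//B3LYP-D3(BJ)/def2-SVP the barrier, counted from the complex of the two partners, rises by 1.7 kcal/mol; both barriers are in electronic energy in the gas phase.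

Shifts are differences, and a sceptic also wants the heights themselves. The starting value is a barrier of 4.9 kcal/mol at B3LYP-D3(BJ)/def2-SVP in the gas phase, in electronic energy, above the complex of the two partners. The same saddle point then carries a barrier of 4.9 kcal/mol at B3LYP/6-31G(d)//B3LYP-D3(BJ)/def2-SVP in the gas phase, in electronic energy, above the complex of the two partners. The calculation next gives a barrier of 6.7 kcal/mol at M06-2X/def2-TZVP//B3LYP-D3(BJ)/def2-SVP in the gas phase, in electronic energy, above the complex of the two partners. The remaining single point carries a barrier of 6.6 kcal/mol at ωB97M-V/def2-TZVP//B3LYP-D3(BJ)/def2-SVP in the gas phase, in electronic energy, above the complex of the two partners.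

What separates the two ends of the path, taken in the same order of levels? The geometry's own level has a reaction energy of -76.4 kcal/mol at B3LYP-D3(BJ)/def2-SVP in the gas phase, in electronic energy, between the minima at the two ends of the path. Next stands a reaction energy of -78.6 kcal/mol at B3LYP/6-31G(d)//B3LYP-D3(BJ)/def2-SVP in the gas phase, in electronic energy, between the minima at the two ends of the path. The single points go on with a reaction energy of -75.4 kcal/mol at M06-2X/def2-TZVP//B3LYP-D3(BJ)/def2-SVP in the gas phase, in electronic energy, between the minima at the two ends of the path. The series closes with a reaction energy of -79.7 kcal/mol at ωB97M-V/def2-TZVP//B3LYP-D3(BJ)/def2-SVP in the gas phase, in electronic energy, between the minima at the two ends of the path.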